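In `CC(=O)[C:4](=[CH2:1])[CH2:9][O:2][S@:3](C)=O>>CC(=O)[C:4]([CH2:1][S@@:3](C)(=O)=[O:2])=[CH2:9]`, C1-S3 has to be made and C9-O2 has to be broken. As drawn, from left to right, this step is a [2,3] rearrangement of an allyl sulfinate to an allyl sulfone. Left side first. The reactant is a sulfinate ester: S3 carries a methyl group, one doubly bonded oxygen and O2, and O2 links it to the methylene carbon C9. C9 hangs on C4, and C4 holds a double bond to the terminal methylene C1. The third neighbour of C4 is the carbonyl carbon of an acetyl group. Now the right side. The product is a methyl sulfone on a methylene carbon, C1, which is bonded to C4. S3 has four partners here: C1, the methyl group and two doubly bonded oxygens, one of them O2. C9 is the terminal methylene, double-bonded to C4, which bears the acetyl group. The new bond C1-S3 is a carbon-sulfur single bond. With C9-O2 lost, O2 is bonded to S3 alone. C1-C4 drops to a single bond, C4-C9 rises to a double bond, and O2-S3 rises to a double bond. At the transition state the reacting atoms form a ring of five atoms: C1, C4, C9, O2 and S3. Note for later: S3 is drawn as a stereocentre in the reactant, and the plain product structure marks none. All energies are electronic energies in the gas phase; both levels are run on one set of geometries, from B3LYP-D3(BJ)/def2-SVP; by reaction energy is meant the difference between the reactant and the product, each at its lowest located minimum. The reaction energy of this step is 1.4 kcal/mol at B3LYP-D3(BJ)/def2-SVP, -13.7 kcal/mol at ωB97M-V/def2-TZVP, a shift of -15.1 kcal/mol; the two levels give the reaction energy opposite signs. Over 97 counted steps of this class, the median shift is -14.6 kcal/mol, with eight of ten between -15.5 kcal/mol and -13.5 kcal/mol; this step, one of those counted, lies inside that span. With a further step of this class in hand, take 14.6 kcal/mol off the value at B3LYP-D3(BJ)/def2-SVP, and the result estimates its reaction energy at ωB97M-V/def2-TZVP, give or take 1.1 kcal/mol (how far the span above reaches from its median); what the margin covers is the shift's spread among the counted steps, not the error of either level. This step by the rule: 1.4 kcal/mol less 14.6 kcal/mol comes to -13.2 kcal/mol; at ωB97M-V/def2-TZVP the calculation gives -13.7 kcal/mol; 0.5 kcal/mol apart, inside the margin.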